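Groups at the reacting atoms, straight off the drawing of `F[C:3][F:2].COC(=O)C[C:9]#[C:1]c1ccccc1>>COC(=O)C[C:9]1=[C:1](c2ccccc2)[C@:3]1(F)[F:2]`: two fluorines on C3, a phenyl group on C1, a methylene group on C9, and that methylene carries a methyl ester.

The step drawn here, read from left to right, is an addition of a singlet carbene to an alkyne (a cyclopropene forms).

Now the molecules one at a time, for when I come back to this. The carbene `F[C]F` is C3 with its two fluorines, F2 and one unlabelled: two bonds on that carbon as drawn, and no hydrogen on it. The alkyne `COC(=O)C[C:9]#[C:1]c1ccccc1` has its triple bond between C9 and C1, and neither of these two carbons bears a hydrogen. C1 is bonded straight to the phenyl group. C9 is bonded to the methylene carbon, and the carbonyl carbon of the ester comes next along that chain, with the methoxy group on it. The ester group is therefore attached one carbon away from C9, and the methylene stands between them. The two ends of the alkyne are different as drawn, so C3-C9 and C3-C1 are two different bonds, each going to a carbon with its own group.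

Bond by bond: C3-C9 forms and C3-C1 forms, so C3 ends up with four bonds, two to fluorine and two to the former alkyne carbons. C9-C1 goes from the triple bond of the alkyne to the double bond of the ring. Nothing is drawn as breaking and no atom leaves: the product `COC(=O)CC1=C(c2ccccc2)C1(F)F` holds every atom of both reactants.

Three carbons make up the ring of the product. Its members are C1, C3 and C9. The groups stay on the atoms that carried them: the phenyl group on C1, the methylene with its ester on C9, both fluorines on C3. In the product, C1 and C9 are the two ends of the ring double bond, and C3, the remaining ring atom, is the one with the two fluorines. The ester group and the phenyl ring are drawn the same on both sides of the arrow.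

Energies are electronic, at B3LYP-D3(BJ)/def2-SVP in the gas phase, counted from the complex of the two partners; how far a bond has come means the share made of its change in Wiberg bond order between the path's two ends. This step's barrier is 4.6 kcal/mol and its reaction energy -50.8 kcal/mol. At the saddle point C3-C9 measures 2.04 Å (bond order 0.35) and C3-C1 measures 2.53 Å (bond order 0.23). On the mean the two forming bonds have come 27% of their way at the saddle point; the 83 steps of its class computed alike show a median of 25%, eight of ten between 19% and 36%: this step lies inside that span. Of these steps the half with a reaction energy of -66.5 kcal/mol or under has its saddle points at a median of 25%, the other half at 28%: in this class the bonds have come less far at the saddle points of the more downhill steps; this step is of the less downhill half. Its class beside two others computed alike, in the order of their median reaction energies; each gives that median and the median of how far the bonds have come at the saddle points: this step's class, 83 steps: -66.5 kcal/mol, 25%; a [3,3]-sigmatropic rearrangement of an allylic imidate to an amide (the Overman type), 90 steps: -19.1 kcal/mol, 45%; a 1,5-shift of an acyl group between the two oxygens of an enol ester of a 1,3-dicarbonyl compound, 175 steps: +0.3 kcal/mol, 50%. A next step of this step's class has 11 points to allow for around the class's median: eight of ten or more of its steps keep within that; less far the more downhill that next step is.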